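`C[C:1]([CH3:4])=[CH:3][C-:5](C)[N+:10]#[C:2]C1CCC1`

The bond to be made is H4-C2 and the bond to be broken is H4-C4, in the reaction `C[C:1]([CH3:4])=[CH:3][C-:5](C)[N+:10]#[C:2]C1CCC1>>C[C:1](=[CH2:4])/[CH:3]=[C:5](C)\[N:10]=[CH:2]\C1CCC1`. The step drawn here, read from left to right, is a [1,6] shift of hydrogen from a methyl group, cis to the dipole on the far carbon of the vinyl group, to the nitrile carbon of a C-vinyl nitrile ylide, giving a 2-azatriene. On the left stands the nitrile ylide, a neutral molecule with a formal negative charge on C5 and a formal positive charge on N10. Its nitrile carbon, C2, carries a cyclobutyl ring and no hydrogen. H4 starts on C4, one of the two methyl groups on C1. C4 and C2 are the ends of the open chain C4, C1, C3, C5, N10, C2, six atoms long. On the right stands the product, with no formal charge on any atom. There C4 is a methylene end with two hydrogens, and C2 bears the former H4 beside its cyclobutyl ring. C4-C1 rises to a double bond, C1-C3 drops to a single bond, and C3-C5 rises to a double bond. The link between N10 and C2, drawn triple in the ylide, is drawn double in the product. The product as drawn also has two defined geometries that the ylide lacks: across the C3-C5 double bond, C1 and N10 are cis, and across the double bond between N10 and C2, H4 is cis to C5. The two reaction energies told here are taken between the reactant and the product, each at its lowest located minimum, as the product side's energy less the reactant side's; throughout this class one molecule becomes another; the level is B3LYP-D3(BJ)/def2-SVP in the gas phase, for geometries and harmonic frequencies too; free energies are for ideal gases at 298.15 K, each species at 1 atm; the entropy term of a correction is minus that temperature times the change of entropy, so a loss of entropy gives it a plus sign. A correction of +2.4 kcal/mol leads from this step's reaction energy of -22.2 kcal/mol in electronic energy to -19.8 kcal/mol in free energy. By itself the entropy term is +1.7 kcal/mol: no molecule is gained or lost, so almost none of the free motion becomes vibration, or vibration free motion; zero-point energy and thermal enthalpy make up the other +0.7 kcal/mol of the correction. Leaving the class aside and counting all 17,607 computed steps in which one molecule becomes another, none larger than 26 non-hydrogen atoms, the median correction is +0.1 kcal/mol, four in five from -1.6 kcal/mol to +3.1 kcal/mol; a step of an unknown class can go by the rule by the count of molecules: its electronic reaction energy alone, with a margin of 3.0 kcal/mol. Among 166 counted steps of this class the median correction is +2.2 kcal/mol; +1.3 kcal/mol to +3.2 kcal/mol holds four in five; this step's own correction lies inside that range. On a further step of the class the estimate of the reaction energy in free energy is its electronic reaction energy plus 2.2 kcal/mol, with a margin of 1.0 kcal/mol, that range's farthest reach from its median, which covers at least four in five of the counted steps; neither margin says how accurate a reaction energy is at this level: each measures the spread of the correction. Worked on this step, the rule by the count of molecules keeps -22.2 kcal/mol; the calculation has -19.8 kcal/mol; the two lie 2.4 kcal/mol apart, inside the count's margin of 3.0 kcal/mol. By the class's median, -22.2 kcal/mol plus 2.2 kcal/mol, the estimate for this step is -20.0 kcal/mol: a gap of 0.2 kcal/mol to the computed -19.8 kcal/mol, inside the class's margin of 1.0 kcal/mol; the nearer estimate is the class's.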